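Notes on this step, reaction as drawn: `F[CH2:2][C:9][Cl:5]>>F/[CH:2]=[CH:9]\[Cl:5]`. C9 carries Cl5 and has one other bond, to C2. C2, its neighbour, carries the fluorine, a second hydrogen and H2. The step drawn here, read from left to right, is a 1,2-shift of hydrogen in a singlet carbene. Reading the two sides against each other, H2-C9 forms, H2-C2 breaks, and C2-C9 rises to a double bond. The fluorine stays on C2 and Cl5 stays on C9.

Open points to work through. How long are H2-C9 and H2-C2 at the saddle point? Which of the two bonds to H2 has come further there? Where does that point lie between the two ends of the path, and does the path pause anywhere? Where does charge go as H2 moves across? Then the height of the climb, and where the step ends.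

Reference lengths come from the two ends: the path has H2-C2 at 1.11 Å at the reactant end of the path and H2-C9 at 1.09 Å at the product end of the path. As for the saddle point, H2-C2 at the transition state, 1.27 Å, is shorter than H2-C9, 1.41 Å.

Lengths alone leave the progress of each bond open, and for that I need bond orders. Bond orders are Wiberg bond orders in the IAO basis and charges are IAO charges, at B3LYP-D3(BJ)/def2-SVP. The saddle point shows an H2-C9 bond order of 0.37 at the transition state and an H2-C2 bond order of 0.53. Two of the bonds between heavy atoms at the reacting carbons are worth a look too, with a C2-C9 bond order of 1.43 and a C9-Cl5 bond order of 1.14.

Now the progress of the two bonds to H2. H2-C9 has made 37% of its change in bond order, and H2-C2 has made 41% of its change in bond order. Comparing them, at the transition state, H2-C2 and H2-C9 are about equally far along. On average the two forming and breaking bonds stand at 39% of their change in bond order at the transition state.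

Where does that put the saddle point on the way across? The transition state is early. And the path as a whole? Along the path the bonds change in one stage.

Next, the charges, each atom at both points. H2 bears a charge of 0.18 e on H2 at the reactant end of the path, then a charge of 0.24 e on H2 at the transition state. C2 bears a charge of 0.02 e on C2 at the reactant end of the path, then a charge of 0.12 e on C2 at the transition state. C9 bears a charge of -0.18 e on C9 at the reactant end of the path, then a charge of -0.28 e on C9 at the transition state.

On to the energies. Unless something else is named, an energy here is an electronic energy at ωB97M-V/def2-TZVP on geometries from B3LYP-D3(BJ)/def2-SVP in the gas phase, and a barrier is counted from the reactant at its lowest located minimum. How high is the climb? The calculation gives a barrier in electronic energy above the reactant at its lowest located minimum at ωB97M-V/def2-TZVP//B3LYP-D3(BJ)/def2-SVP in the gas phase that comes to 8.9 kcal/mol. And where does the step end? The step closes with a reaction energy in electronic energy between the separate, relaxed molecules of the two sides at ωB97M-V/def2-TZVP//B3LYP-D3(BJ)/def2-SVP in the gas phase that comes to -55.7 kcal/mol.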